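A: What stands at the atoms that react in this step, and what changes, bond by bond, between its two sides?

B: Let us read the drawing from the reacting atoms outward: `CC(C)(C)C1CC[C:3](=[O+:8][O-:9])CC1>>CC(C)(C)C1CC[C:3]2(CC1)[O:8][O:9]2`. As drawn, from left to right, this step is a closure of a carbonyl oxide to a dioxirane. The molecule on the left is a six-membered carbon ring with a tert-butyl group on one ring carbon. C3 is the ring carbon directly across from that group. The tert-butyl group is the only substituent on the ring apart from the oxygens at C3, and none stands on the ring atoms next to C3. C3 carries a double bond to O8, and O9 is the end of the open oxygen chain. O8 bears a formal positive charge and O9 a formal negative one. No hydrogen stands on C3, O8 or O9. The molecule on the right has no formal charges at all. It holds a three-membered ring of one carbon and two oxygens, and this small ring shares a single atom with the six-membered carbon ring. The shared atom is C3. The one new bond is C3-O9, which closes the small ring. C3-O8 drops to a single bond. No bond is drawn as broken, and the two sides hold the same atoms. The two reaction energies told here are taken between the reactant and the product, each at its lowest located minimum, as the product side's energy less the reactant side's; the class is one in which one molecule becomes another; energies, geometries and harmonic frequencies alike come from B3LYP-D3(BJ)/def2-SVP, gas phase; for the free energies every species is an ideal gas at 1 atm and 298.15 K; the entropy term is minus the temperature times the change of entropy, product side less reactant side, a plus sign for entropy lost. A correction of +1.4 kcal/mol leads from this step's reaction energy of -21.0 kcal/mol in electronic energy to -19.6 kcal/mol in free energy. The number of molecules stays the same, so translation and nearly all rotation carry over: the entropy term alone comes to +0.9 kcal/mol; zero-point energy and thermal enthalpy account for the other +0.5 kcal/mol of the correction. Over all 17,607 computed steps in which one molecule becomes another, whatever their class, none larger than 26 non-hydrogen atoms, the corrections have their median at +0.1 kcal/mol; -1.6 kcal/mol to +3.1 kcal/mol holds four in five; where no class is known, the rule by the count of molecules adds nothing to the electronic reaction energy; keep a margin of 3.0 kcal/mol. The 32 steps counted for this class have their median correction at +1.1 kcal/mol, and four in five of the corrections lie between +0.3 kcal/mol and +1.6 kcal/mol; this step's own correction lies inside that range. Knowing the class sharpens the estimate: add 1.1 kcal/mol to the electronic reaction energy of a further step to reach the one in free energy, margin 0.8 kcal/mol, the greatest distance from the median inside that range; at least four in five of the counted steps lie within it; what the margin covers is the correction's spread, not the error of a reaction energy; this class's margin exceeds half of its median correction (0.8 kcal/mol against 1.1 kcal/mol): four in five counted steps are corrected the same way, by anything from +0.3 kcal/mol to +1.6 kcal/mol, so the class's rule gives the sign rather than the amount. On this step the rule by the count of molecules adds nothing: -21.0 kcal/mol against -19.6 kcal/mol computed, 1.4 kcal/mol apart, inside the count's margin of 3.0 kcal/mol. With the class's median instead, -21.0 kcal/mol plus 1.1 kcal/mol makes -19.9 kcal/mol, 0.3 kcal/mol away from the computed -19.6 kcal/mol, inside the class's margin of 0.8 kcal/mol; on this step the class's rule is the closer of the two.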